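Groups at the reacting atoms first, read straight off the drawing: `C[N-:8][N+:7]#[C:4]c1ccc([N+](=O)[O-])cc1.Br[C:1]#[CH:9]>>C[n:8]1[n:7][c:4](-c2ccc([N+](=O)[O-])cc2)[c:1](Br)[cH:9]1`. As drawn, from left to right, this step is a 1,3-dipolar cycloaddition of a nitrile imine to an alkyne.

The nitrile imine `C[N-:8][N+:7]#[C:4]c1ccc([N+](=O)[O-])cc1` is a three-atom chain, N8, N7, C4. N8 carries a methyl group and the formal minus charge. N7 stands in the middle with the formal plus charge and has no substituent. C4 is joined to N7 by a triple bond and carries a phenyl ring, and that ring has a nitro group para to C4. The nitro group is drawn with its own pair of formal charges, on its nitrogen and one oxygen, and it stays as drawn through the step. Bromoacetylene `Br[C:1]#[CH:9]` is the two-carbon partner: C1 carries bromine, C9 carries hydrogen, and a triple bond joins them. The two ends of this alkyne carry different groups, and the labels say which end meets which end of the chain.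

Two bonds form. C4-C1 joins the aryl-bearing carbon of the chain to the bromine-bearing carbon of the alkyne, and N8-C9 joins the methyl-bearing nitrogen to the hydrogen-bearing carbon. C4-N7 and C1-C9 stay in place, each drawn as a triple bond on the left and as a ring bond on the right. No atom leaves and none is added.

The product `C[n:8]1[cH:9][c:1](Br)[c:4](-c2ccc([N+](=O)[O-])cc2)[n:7]1` is a pyrazole, a new five-membered ring of two nitrogens and three carbons, and the ring itself carries no formal charge. In it N8 bears the methyl group, C4 the nitrophenyl group, C1 the bromine and C9 the hydrogen, while N7 bears no substituent.

B3LYP-D3(BJ)/def2-SVP for energies, geometries and harmonic frequencies alike, ideal gases at 298.15 K and 1 atm each; in this class two molecules meet at the saddle point, and barriers count from the separated molecules. From electronic to Gibbs free energy a barrier adds three changes: zero-point energy, thermal enthalpy, and entropy times minus the temperature. A correction of +12.2 kcal/mol leads from 4.1 kcal/mol in electronic energy to 16.3 kcal/mol in free energy. By itself the entropy term is +12.1 kcal/mol: two molecules that moved freely are one unit at the saddle point, and that motion is now vibration. Four in five of 108 counted reactions of the class show a correction from +11.3 kcal/mol to +13.9 kcal/mol, median +12.3 kcal/mol; here it lies inside that range. What to try on a further reaction of the class: add 12.3 kcal/mol, allow a margin of 1.6 kcal/mol; at least four cases in five stayed inside that. This reaction's own sum, 16.4 kcal/mol, misses the computed 16.3 kcal/mol by 0.1 kcal/mol: inside the margin.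

How often such an estimate holds was counted on some computed cases of the class; for further cases it may hold less often.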